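A hydroxyl group at one end of the chain and an aldehyde at the other stand on the reacting atoms of this step: `O/[CH:5]=[CH:3]/C=C\[CH:1]=[O:4]>>O[CH:5]1[O:4][CH:1]2C=C[CH:3]21`. A carbon-carbon bond forms, a carbon-oxygen bond forms, a carbon-carbon double bond becomes a single bond and a carbon-oxygen double bond becomes a single bond: this step and the other members of its class, steps that start from one molecule, taken from a public data set and computed anew, share this pattern of bonds. In the steps of one class the same bonds change and the same ones share an atom; the members have at most 9 non-hydrogen atoms.

The reactant is an open chain of five carbons with an oxygen at each end. C5 carries the hydroxyl group and one hydrogen, and it is double-bonded to C3. C3 carries one hydrogen and is attached to the middle carbon-carbon double bond of the chain. That double bond is drawn cis, with C3 and C1 on the same side of it. C1 is the aldehyde carbon: it carries one hydrogen and is double-bonded to O4. Two bonds form, C1-C3 and C5-O4. C5-C3 drops to a single bond, and C1-O4 drops to a single bond. At the saddle point, C1, C3, C5 and O4 make up a ring of four atoms.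

The product has two four-membered rings that share the new C1-C3 bond. One ring holds O4, and the other is all carbon and contains the double bond. C5 now bears the hydroxyl group and O4 on the same carbon.

Counted from the minimum at the reactant end of the path: electronic energies, gas phase, geometries from B3LYP-D3(BJ)/def2-SVP throughout. -2.3 kcal/mol: by so much this step's barrier moves from M06-2X/def2-TZVP, 69.5 kcal/mol, to ωB97M-V/def2-TZVP, 67.2 kcal/mol. In its class, 118 steps computed alike, the same change comes to -1.8 kcal/mol in the median and to between -2.7 kcal/mol and -0.7 kcal/mol in eight of ten: this step lies inside that span. The rule to carry over to a next step of this class computed alike: barrier at M06-2X/def2-TZVP plus the class's median gives the barrier at ωB97M-V/def2-TZVP, within 1.1 kcal/mol for eight of ten or more of the steps counted. This step's own barriers, 69.5 kcal/mol at M06-2X/def2-TZVP and 67.2 kcal/mol at ωB97M-V/def2-TZVP, differ by 2.3 kcal/mol; the sum with the median, 67.7 kcal/mol, is 0.5 kcal/mol off, within the allowance. This step is one of the 118 steps counted.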